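In `FC(F)(F)O[CH2:5][C:3][Cl:8]>>FC(F)(F)O/[CH:5]=[CH:3]\[Cl:8]` you have to make H5-C3 and break H5-C5. The step drawn here, read from left to right, is a 1,2-shift of hydrogen in a singlet carbene.

What are you looking at on the left? An open chain, with no ring anywhere in it. Read it from the fluorine end: three fluorine atoms sit on one carbon, which gives you the trifluoromethyl group, and that carbon is joined to an oxygen atom. The oxygen in turn is joined to C5. What does C5 carry? Four neighbours: the oxygen, C3, H5 and a second hydrogen that has no label. And C3? Two neighbours, C5 and Cl8, and no hydrogen at all. This is the carbene carbon of the drawing.

Which atom changes partner, then? H5 does: it starts on C5 and ends on C3, and you can see that these two carbons are directly bonded to each other. Now look at what sits at the two reacting carbons. The oxygen with its trifluoromethyl group stands on C5, the carbon that gives up H5. The chlorine stands on C3, the carbon that takes H5 up. C3-Cl8 is drawn as a single bond on both sides of the arrow. Both structures carry no formal charge and both hold the same atoms, so the product is an isomer of the reactant.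

What is new on the right? C5-C3 rises to a double bond. C5 now bears the oxygen and one hydrogen, and C3 bears Cl8 and the former H5. The drawing places the oxygen and Cl8 on the same side of that double bond.

Both barriers count from the reactant at its lowest located minimum, at B3LYP-D3(BJ)/def2-SVP, with geometries and harmonic frequencies of that level, as an ideal gas at 298.15 K and 1 atm; in this class one molecule passes through the saddle point. From electronic to Gibbs free energy a barrier adds three changes: zero-point energy, thermal enthalpy, and entropy times minus the temperature. This reaction's barrier: 9.3 kcal/mol in electronic energy, 8.0 kcal/mol in free energy; the correction is -1.3 kcal/mol. 117 reactions counted for the class: a median correction of -1.6 kcal/mol, four in five between -2.6 kcal/mol and -0.8 kcal/mol; here it lies inside that range. What to try on a further reaction of the class: take off 1.6 kcal/mol, allow a margin of 1.0 kcal/mol; at least four cases in five stayed inside that. Here: 9.3 kcal/mol less 1.6 kcal/mol leaves 7.7 kcal/mol, against 8.0 kcal/mol computed: 0.3 kcal/mol apart, inside the margin.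

How often such an estimate holds was counted on some computed cases of the class; for further cases it may hold less often.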